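`Br[C:7]([CH:2]=[CH2:5])=[CH2:9].C/[N:8]=[CH:1]/c1ccccc1Cl`

Look at the atoms that will react, and at what sits on them. In the first molecule, C7 carries the bromine and stands between C9, a methylene end, and C2, which leads on to C5, the other methylene end. In the second, N8 carries a methyl group, and C1 carries one hydrogen and a phenyl ring with a chlorine beside the point of attachment. Here is the whole step: `Br[C:7]([CH:2]=[CH2:5])=[CH2:9].C/[N:8]=[CH:1]/c1ccccc1Cl>>C[N:8]1[CH2:5][CH:2]=[C:7](Br)[CH2:9][C@@H:1]1c1ccccc1Cl`

As drawn, from left to right, this step is a hetero-Diels-Alder reaction of a diene with a heterodienophile.

What has to change? Two bonds form, C9-C1 and C5-N8, and they close the six-membered ring of the product, which holds N8, C5, C2, C7, C9 and C1. In that ring C7-C2 rises to a double bond, while C9-C7, C2-C5 and C1-N8 each drop to a single bond.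

Where do the structures come from? The saddle point and the minima on both sides were optimised at B3LYP-D3(BJ)/def2-SVP in the gas phase, and every other level you meet today is a single point on those structures. The transition state is endo, and its reacting atoms form a ring of six atoms. Two questions are open. How high is the barrier at each level, and how far does each figure lie from the one at the geometry's own level?

For everything that comes next, unless the sentence names something else, read every energy as electronic energy at B3LYP-D3(BJ)/def2-SVP in the gas phase and every barrier as measured from the separated molecules. The geometry's own level comes first, with a barrier of 13.7 kcal/mol in electronic energy above the separated molecules at B3LYP-D3(BJ)/def2-SVP in the gas phase. Next in line stands a barrier of 28.5 kcal/mol in electronic energy above the separated molecules at B3LYP/def2-SVP//B3LYP-D3(BJ)/def2-SVP in the gas phase. A change of basis set brings a barrier of 18.1 kcal/mol in electronic energy above the separated molecules at B3LYP-D3(BJ)/def2-TZVP//B3LYP-D3(BJ)/def2-SVP in the gas phase. Now change the functional, and you meet a barrier of 11.9 kcal/mol in electronic energy above the separated molecules at PBE0-D3(BJ)/def2-SVP//B3LYP-D3(BJ)/def2-SVP in the gas phase. One further functional gives a barrier of 17.8 kcal/mol in electronic energy above the separated molecules at ωB97X-D/def2-SVP//B3LYP-D3(BJ)/def2-SVP in the gas phase.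

And the far end of the path, where the product lies? Again start from the geometry's own level, which has a reaction energy of -32.6 kcal/mol in electronic energy between the separate, relaxed molecules of the two sides at B3LYP-D3(BJ)/def2-SVP in the gas phase. Beside it you can write a reaction energy of -22.7 kcal/mol in electronic energy between the separate, relaxed molecules of the two sides at B3LYP/def2-SVP//B3LYP-D3(BJ)/def2-SVP in the gas phase. The change of basis set brings a reaction energy of -25.4 kcal/mol in electronic energy between the separate, relaxed molecules of the two sides at B3LYP-D3(BJ)/def2-TZVP//B3LYP-D3(BJ)/def2-SVP in the gas phase. Then come a reaction energy of -42.4 kcal/mol in electronic energy between the separate, relaxed molecules of the two sides at PBE0-D3(BJ)/def2-SVP//B3LYP-D3(BJ)/def2-SVP in the gas phase and a reaction energy of -40.6 kcal/mol in electronic energy between the separate, relaxed molecules of the two sides at ωB97X-D/def2-SVP//B3LYP-D3(BJ)/def2-SVP in the gas phase.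

Now go back to the barrier and take the shifts in the same order. What does the dispersion term do on its own? Here, at B3LYP-D3(BJ)/def2-SVP, in electronic energy, the D3(BJ) dispersion term lowers the barrier, counted from the separated molecules, by 14.8 kcal/mol. For the basis set, from B3LYP-D3(BJ)/def2-SVP to B3LYP-D3(BJ)/def2-TZVP//B3LYP-D3(BJ)/def2-SVP the barrier, counted from the separated molecules, rises by 4.4 kcal/mol; both barriers are in electronic energy in the gas phase. Turning to the functionals, from B3LYP-D3(BJ)/def2-SVP to PBE0-D3(BJ)/def2-SVP//B3LYP-D3(BJ)/def2-SVP the barrier, counted from the separated molecules, falls by 1.8 kcal/mol; both barriers are in electronic energy in the gas phase. Finally, from B3LYP-D3(BJ)/def2-SVP to ωB97X-D/def2-SVP//B3LYP-D3(BJ)/def2-SVP the barrier, counted from the separated molecules, rises by 4.1 kcal/mol; both barriers are in electronic energy in the gas phase. Outside that comparison, ωB97M-V/def2-TZVP, which benchmarks usually find more accurate, gives this step a barrier of 20.7 kcal/mol and a reaction energy of -34.1 kcal/mol on the same geometries.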